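In `C[Se@:9](=[O:4])[CH2:2][CH2:6]c1ccccn1>>C[Se:9][OH:4].c1ccc([CH:6]=[CH2:2])nc1` the bond to be made is H6-O4, and the bonds to be broken are H6-C6 and C2-Se9. As drawn, from left to right, this step is a selenoxide syn elimination.

What is the molecule on the left? It is a selenoxide. Se9 carries a methyl group, the oxygen O4 by a double bond, and the methylene carbon C2, and as drawn it is a stereocentre. C2 is bonded to C6, a second methylene carbon, and C6 is bonded to a pyridine ring, a six-membered ring with one nitrogen, at the ring carbon next to that nitrogen.

What stands on the right? There are two separate molecules. One is `C[Se:9][OH:4]`, in which selenium carries a methyl group and a hydroxyl group made of O4 and the former H6. The other is `[CH2:2]=[CH:6]c1ccccn1`, a pyridine ring with a vinyl group made of C6 and C2.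

Which atom moves between carbon and oxygen? H6 passes from C6 to O4.

Which other bonds change in the drawing? C6-C2 rises to a double bond, and Se9-O4 drops to a single bond.

What shape do the reacting atoms take? H6, O4, Se9, C2 and C6 form a ring of five atoms at the transition state.

The energies are electronic, in the gas phase; only the level of the energy changes: the geometries are those of B3LYP-D3(BJ)/def2-SVP; by reaction energy is meant the difference between the separate, relaxed molecules of the two sides. For this step the calculation gives a reaction energy of 0.6 kcal/mol at M06-2X/def2-TZVP and of 2.0 kcal/mol at ωB97M-V/def2-TZVP; that is a shift of +1.4 kcal/mol. Over 99 counted steps of this class, the shift has a median of +1.0 kcal/mol, eight of ten from +0.6 kcal/mol to +1.4 kcal/mol; this step, one of those counted, lies at the upper end of that span. For a further step of this class, add 1.0 kcal/mol to its reaction energy at M06-2X/def2-TZVP to estimate the one at ωB97M-V/def2-TZVP, usually to within 0.4 kcal/mol (how far the span above reaches from its median); such a margin covers the move from one level to the other and says nothing of the error left at the second. This step by the rule: 0.6 kcal/mol plus 1.0 kcal/mol comes to 1.6 kcal/mol; the value computed at ωB97M-V/def2-TZVP is 2.0 kcal/mol, a gap of 0.4 kcal/mol, inside the margin.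

How often such an estimate holds was counted on some computed cases of the class; for further cases it may hold less often.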